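Bonds to make and bonds to break are the place to start, and the labels for them stand in `C[CH:1]=[C:7]=O.CCO[CH:3]=[CH2:5]>>CCO[C@@H:3]1[C:7](=O)[C@@H:1](C)[CH2:5]1`. As drawn, from left to right, this step is a [2+2] cycloaddition of a ketene with an alkene to a cyclobutanone. Two bonds form here: C1-C5 and C7-C3. C1-C7 drops to a single bond, and C3-C5 drops to a single bond, so each of those two atom pairs stays joined. One partner, `C[CH:1]=[C:7]=O`, is methylketene. Its C7 has two neighbours, C1 and an oxygen, with a double bond to each, and it bears no hydrogen. C1 bears one hydrogen and one methyl group. The other partner, `[CH2:5]=[CH:3]OCC`, is ethyl vinyl ether. Its carbon-carbon double bond joins C3 and C5. C5 is the methylene end, with two hydrogens. C3 bears one hydrogen and the ether oxygen, and that oxygen carries an ethyl group. Neither partner has a ring, and neither carries a charge as drawn. The labels also say which end pairs with which: C7, the carbon that holds the oxygen of the ketene, pairs with C3, the carbon that holds the ether oxygen, and C1, the carbon with the methyl group, pairs with the methylene carbon C5. The double bond from C7 to its oxygen is drawn on both sides of the arrow, and the ethyl ether group is untouched. The product, `CCO[C@H:3]1[CH2:5][C@H:1](C)[C:7]1=O`, has one new four-membered ring, running C3, C7, C1, C5 and back to C3. In it C7 is a ring ketone carbon, C1 holds its methyl group and hydrogen, C5 is a ring methylene, and C3 holds the ethoxy group and a hydrogen. C1 and C3 are each drawn with a defined configuration. Counted from the separated molecules; in this class two molecules meet at the saddle point; all at B3LYP-D3(BJ)/def2-SVP in the gas phase, the geometries and harmonic frequencies too. Vibrations keep half a quantum each even at absolute zero: the zero-point energy; its change on the way to the saddle point goes into the barrier. The barrier goes from 23.6 kcal/mol in electronic energy to 24.9 kcal/mol with zero-point energy: by +1.3 kcal/mol. 86 reactions counted for the class: a median correction of +1.4 kcal/mol, four in five between +0.9 kcal/mol and +1.9 kcal/mol. Among these reactions a correction of +1.4 kcal/mol brought the electronic barrier to the one with zero-point energy, within a margin of 0.5 kcal/mol, in at least four cases in five. This reaction's own sum, 25.0 kcal/mol, misses the computed 24.9 kcal/mol by 0.1 kcal/mol: inside the margin.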